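`CC[C:1]#[N+:7][CH2-:4].C/[CH:6]=[CH:8]\CC#N`

The question is how high the barrier of the step below is, and how that number changes with the kind of energy, the level and the medium.

C1 carries an ethyl group and is bonded to N7, which is bonded to the methylene end C4. N7 bears a formal positive charge and C4 a formal negative one. On the alkene, C6 bears a methyl group and C8 a cyanomethyl group. The reaction as drawn is `CC[C:1]#[N+:7][CH2-:4].C/[CH:6]=[CH:8]\CC#N>>CC[C:1]1=[N:7][CH2:4][C@H:8](CC#N)[C@@H:6]1C`. As drawn, from left to right, this step is a 1,3-dipolar cycloaddition of a nitrile ylide to an alkene. Two bonds form, C1-C6 and C4-C8, while C1-N7 drops from a triple to a double bond and C6-C8 drops to a single bond. The product is a five-membered ring that keeps a carbon-nitrogen double bond.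

How high should the climb be? The forecaster reasoned that the methylene would insulate the cyano group from the double bond. It judged the alkene to be essentially unactivated. It thought the dipole reactive enough to add all the same. The main cost was expected to be bending the nearly linear dipole, with contact between the alkene's groups and those on C1 and C4 adding to it. The forecaster reasoned that a carbon-carbon pi bond and a weak dipole would give way to two new carbon-carbon single bonds and a carbon-nitrogen double bond. It expected the formal charges to vanish as well, and it judged that substitution on the alkene would take little off. The reaction energy should be negative on that count.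

For the numbers that now come, the level is ωB97M-V/def2-TZVP//B3LYP-D3(BJ)/def2-SVP in the gas phase, the energies are given in electronic energy and a barrier is counted from the separated molecules, unless something else is named. The calculation arrives at a barrier that comes to 5.7 kcal/mol in electronic energy above the separated molecules at ωB97M-V/def2-TZVP//B3LYP-D3(BJ)/def2-SVP in the gas phase. The blind forecast of 11.0 kcal/mol for the barrier in electronic energy above the separated molecules at ωB97M-V/def2-TZVP//B3LYP-D3(BJ)/def2-SVP in the gas phase proved 5.3 kcal/mol too high.

Zero-point energy comes next, and with it the step shows a barrier that comes to 6.8 kcal/mol in electronic energy with zero-point energy above the separated molecules at ωB97M-V/def2-TZVP//B3LYP-D3(BJ)/def2-SVP in the gas phase. Enthalpy then gives a barrier that comes to 6.4 kcal/mol in enthalpy above the separated molecules at ωB97M-V/def2-TZVP//B3LYP-D3(BJ)/def2-SVP in the gas phase. Free energy is the following kind, with a barrier that comes to 19.4 kcal/mol in free energy (harmonic, 1 atm) above the separated molecules at ωB97M-V/def2-TZVP//B3LYP-D3(BJ)/def2-SVP in the gas phase. Treating the low modes differently leads to a barrier that comes to 20.0 kcal/mol in free energy (low modes after Grimme, 1 atm) above the separated molecules at ωB97M-V/def2-TZVP//B3LYP-D3(BJ)/def2-SVP in the gas phase. The standard state of a dissolved species is the reference concentration at which its free energy is counted, each species being taken at unit molarity. With that reference the harmonic treatment gives a barrier that comes to 17.5 kcal/mol in free energy (harmonic, 1 M) above the separated molecules at ωB97M-V/def2-TZVP//B3LYP-D3(BJ)/def2-SVP in the gas phase. The Grimme treatment gives a barrier that comes to 18.1 kcal/mol in free energy (low modes after Grimme, 1 M) above the separated molecules at ωB97M-V/def2-TZVP//B3LYP-D3(BJ)/def2-SVP in the gas phase.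

Turning to the level of theory, on the geometries optimised at B3LYP-D3(BJ)/def2-SVP, the saddle point's and those of the minima on both sides, the barrier in electronic energy above the separated molecules in the gas phase comes to 2.8 kcal/mol at B3LYP-D3(BJ)/def2-SVP, 3.1 kcal/mol at M06-2X/6-31G(d), 4.8 kcal/mol at ωB97X-D/def2-SVP and 5.7 kcal/mol at ωB97M-V/def2-TZVP. Going from B3LYP-D3(BJ)/def2-SVP to M06-2X/6-31G(d)//B3LYP-D3(BJ)/def2-SVP, in electronic energy in the gas phase, moves the barrier, counted from the separated molecules, by 0.3 kcal/mol: the two values count as about the same. Next to it, going from B3LYP-D3(BJ)/def2-SVP to ωB97X-D/def2-SVP//B3LYP-D3(BJ)/def2-SVP, in electronic energy in the gas phase, raises the barrier, counted from the separated molecules, by 2.0 kcal/mol.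

The continuum solvents come last, and at B3LYP-D3(BJ)/def2-SVP, in electronic energy, a conductor-like polarizable continuum model of acetonitrile in place of the gas phase raises the barrier, counted from the separated molecules, by 1.7 kcal/mol. Beside it, at B3LYP-D3(BJ)/def2-SVP, in electronic energy, the SMD (solvation model based on density) continuum model of acetonitrile in place of the gas phase raises the barrier, counted from the separated molecules, by 2.4 kcal/mol. For the other solvent, at B3LYP-D3(BJ)/def2-SVP, in electronic energy, a conductor-like polarizable continuum model of toluene in place of the gas phase moves the barrier, counted from the separated molecules, by 1.0 kcal/mol: the two values count as about the same. Its second model completes the set: at B3LYP-D3(BJ)/def2-SVP, in electronic energy, the SMD (solvation model based on density) continuum model of toluene in place of the gas phase raises the barrier, counted from the separated molecules, by 1.9 kcal/mol.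

The path ends with a reaction energy that comes to -73.2 kcal/mol in electronic energy between the minima at the two ends of the path at ωB97M-V/def2-TZVP//B3LYP-D3(BJ)/def2-SVP in the gas phase. The geometry's level has a reaction energy that comes to -64.9 kcal/mol in electronic energy between the minima at the two ends of the path at B3LYP-D3(BJ)/def2-SVP in the gas phase. The separated molecules have a reaction energy that comes to -78.5 kcal/mol in electronic energy between the separate, relaxed molecules of the two sides at ωB97M-V/def2-TZVP//B3LYP-D3(BJ)/def2-SVP in the gas phase. The blind forecast of -55.0 kcal/mol for the reaction energy in electronic energy between the separate, relaxed molecules of the two sides at ωB97M-V/def2-TZVP//B3LYP-D3(BJ)/def2-SVP in the gas phase proved 23.5 kcal/mol too high.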